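Which bonds change in the step `CC(c1c(cc(C(=O)Nc2c3-c(css3)n(c2=O)-c2ccc(cc2OC)OC)[c:5]c1OC[CH:7]=[CH2:3])O)C>>N(C(c1[c:5]2[CH2:3][CH:7]COc2c(C(C)C)c(O)c1)=O)c1c2sscc-2n(-c2ccc(OC)cc2OC)c1=O`, how high is its barrier, and what is its reaction energy?

One bond has to be made, C3-C5, and none is drawn as broken, while C3-C7 falls to a single bond. In kind, the step is an attack of an aryl radical on an allyl group that closes a six-membered ring.

In the reactant, C5 is a carbon of the benzene ring that carries no hydrogen and bears the radical as drawn. One ring neighbour of C5 carries the amide carbonyl, and the other carries the ether oxygen of the allyl group. Further round the ring stand an isopropyl group and then a hydroxyl group. C3 is the terminal methylene of the allyl group. C7 is the inner alkene carbon, joined to the methylene on the ether oxygen. In the product, C3 is a methylene bonded to both C5 and C7, and C7 carries the radical inside the new ring, which also holds the ether oxygen.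

How far apart are C3 and C5 at the transition state, and how far has the alkene bond stretched there? The transition state shows a C3-C5 distance of 2.26 Å at the transition state and C3-C7 measuring 1.35 Å at the saddle point. For comparison, the alkene bond appears with C3-C7 measuring 1.33 Å at the start of the path and C3-C7 measuring 1.49 Å in the path's last minimum. The forming bond has its counterpart in C3-C5 measuring 1.52 Å at the end of the path.

Now the energies: numbers mean gas-phase electronic energy, measured from the reactant-side minimum. A neural network potential named OrbMol v2 supplied both geometries and energies. How high is the climb to this transition state? In the calculation this step has a barrier of 5.6 kcal/mol. And what is the energy balance of the whole step? The answer is a -34.1 kcal/mol reaction energy, from start to end of the path. The path began from one starting conformer. The potential approximates ωB97M-V/def2-TZVPD.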